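The one bond to be made in `CO[C:3](=[O:5])[N-:2][N+:4]#[C:7]C[Si](C)(C)C>>CO[c:3]1[o:5][c:7](C[Si](C)(C)C)[n:4][n:2]1` is C7-O5, and none has to be broken outright. The reactant holds a chain of five atoms, O5, C3, N2, N4 and C7, with a negative formal charge on N2 and a positive one on N4. C3 carries the methoxy group and the carbonyl oxygen O5, and C7 carries the trimethylsilylmethyl group. Joining C7 to O5 closes a five-membered ring, so the bonds along the chain are redrawn as well: C3-O5 drops to a single bond, N2-C3 rises to a double bond, and C7-N4, triple in the reactant, stands as a double bond in the Kekulé form of the product. Both formal charges are gone in the product. As drawn, from left to right, this step is a ring closure of an N-acyl nitrile imine to a 1,3,4-oxadiazole. The ring closes through the carbonyl oxygen of the alkoxycarbonyl group on nitrogen, not through that group's alkoxy oxygen.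

The saddle point and the minima on both sides were optimised at B3LYP-D3(BJ)/def2-SVP; every other level named here is a single point on those geometries. How high is the barrier, what is the reaction energy, and how far do these numbers differ from level to level? The level is B3LYP-D3(BJ)/def2-SVP in the gas phase and the energies are given in electronic energy, unless something else is named; a barrier is counted from the reactant at its lowest located minimum.

The closure of `COC(=O)[N-][N+]#CC[Si](C)(C)C` faces an 11.2 kcal/mol barrier in electronic energy above the reactant at its lowest located minimum at B3LYP-D3(BJ)/def2-SVP in the gas phase. A first single point gives a 12.0 kcal/mol barrier in electronic energy above the reactant at its lowest located minimum at B3LYP/def2-SVP//B3LYP-D3(BJ)/def2-SVP in the gas phase. Another basis set gives a 9.5 kcal/mol barrier in electronic energy above the reactant at its lowest located minimum at B3LYP-D3(BJ)/6-31G(d)//B3LYP-D3(BJ)/def2-SVP in the gas phase. A second functional brings an 11.4 kcal/mol barrier in electronic energy above the reactant at its lowest located minimum at PBE0-D3(BJ)/def2-SVP//B3LYP-D3(BJ)/def2-SVP in the gas phase. A third functional brings an 11.6 kcal/mol barrier in electronic energy above the reactant at its lowest located minimum at ωB97X-D/def2-SVP//B3LYP-D3(BJ)/def2-SVP in the gas phase. That same functional on another basis set gives an 11.2 kcal/mol barrier in electronic energy above the reactant at its lowest located minimum at ωB97X-D/def2-TZVP//B3LYP-D3(BJ)/def2-SVP in the gas phase.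

Now the reaction energies, level by level in the same order. The formation of `COc1nnc(C[Si](C)(C)C)o1` has a reaction energy of -16.2 kcal/mol in electronic energy between the reactant and the product, each at its lowest located minimum at B3LYP-D3(BJ)/def2-SVP in the gas phase. The first single point gives a reaction energy of -16.3 kcal/mol in electronic energy between the reactant and the product, each at its lowest located minimum at B3LYP/def2-SVP//B3LYP-D3(BJ)/def2-SVP in the gas phase. The change of basis set gives a reaction energy of -19.5 kcal/mol in electronic energy between the reactant and the product, each at its lowest located minimum at B3LYP-D3(BJ)/6-31G(d)//B3LYP-D3(BJ)/def2-SVP in the gas phase. The second functional brings a reaction energy of -20.3 kcal/mol in electronic energy between the reactant and the product, each at its lowest located minimum at PBE0-D3(BJ)/def2-SVP//B3LYP-D3(BJ)/def2-SVP in the gas phase. The third functional brings a reaction energy of -21.8 kcal/mol in electronic energy between the reactant and the product, each at its lowest located minimum at ωB97X-D/def2-SVP//B3LYP-D3(BJ)/def2-SVP in the gas phase. Its other basis set gives a reaction energy of -22.5 kcal/mol in electronic energy between the reactant and the product, each at its lowest located minimum at ωB97X-D/def2-TZVP//B3LYP-D3(BJ)/def2-SVP in the gas phase.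

How far does each single point stand from the geometry's own level for the barrier? Taking the levels in the same order, in electronic energy in the gas phase, the change from B3LYP-D3(BJ)/def2-SVP to B3LYP/def2-SVP//B3LYP-D3(BJ)/def2-SVP moves the barrier, counted from the reactant at its lowest located minimum, by 0.8 kcal/mol, which counts as about the same. For the change of basis set, in electronic energy in the gas phase, the change from B3LYP-D3(BJ)/def2-SVP to B3LYP-D3(BJ)/6-31G(d)//B3LYP-D3(BJ)/def2-SVP lowers the barrier, counted from the reactant at its lowest located minimum, by 1.7 kcal/mol. With the second functional, in electronic energy in the gas phase, the change from B3LYP-D3(BJ)/def2-SVP to PBE0-D3(BJ)/def2-SVP//B3LYP-D3(BJ)/def2-SVP moves the barrier, counted from the reactant at its lowest located minimum, by 0.2 kcal/mol, which counts as about the same. With the third functional, in electronic energy in the gas phase, the change from B3LYP-D3(BJ)/def2-SVP to ωB97X-D/def2-SVP//B3LYP-D3(BJ)/def2-SVP moves the barrier, counted from the reactant at its lowest located minimum, by 0.4 kcal/mol, which counts as about the same. On its other basis set, in electronic energy in the gas phase, the change from B3LYP-D3(BJ)/def2-SVP to ωB97X-D/def2-TZVP//B3LYP-D3(BJ)/def2-SVP moves the barrier, counted from the reactant at its lowest located minimum, by 0.0 kcal/mol, which counts as about the same.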